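Look with me at what sits at the reacting atoms in `COC(=O)[C:5]#[N+:3][N-:6]C.C1C[C:8](=[O:1])C1>>COC(=O)[C:5]1=[N:3][N:6](C)[C:8]2(CCC2)[O:1]1`. As drawn, from left to right, this step is a 1,3-dipolar cycloaddition of a nitrile imine to a carbonyl group. What do you find on the nitrile imine? At one end, C5 carries a methyl ester group through the ester's carbonyl carbon and is triple-bonded to N3, which bears the formal positive charge. At the other end, N6 bears the formal negative charge and a methyl group. And the partner? It is cyclobutanone: its carbonyl carbon C8 belongs to a four-membered ring of carbons, has a methylene group on each side, and is double-bonded to O1. Which bonds change? Two bonds form: C5-O1 joins the oxygen to the carbon with the ester group, and N6-C8 joins the methylated nitrogen to the ring carbon. O1-C8 drops to a single bond, and C5-N3 drops to a double bond. What becomes of the formal charges? The product carries none. In that product, C8 is shared by the four-membered ring and a new five-membered ring of C5, N3, N6, C8 and O1. Nothing was optimised in a solvent model: the gas-phase geometries are kept, and the energy in such a model is computed on them as they are; every barrier is taken from the separated molecules; all barriers rest on electronic energies from B3LYP-D3(BJ)/def2-SVP. For this step the calculation gives a barrier of 5.9 kcal/mol in the gas phase and of 8.6 kcal/mol in a conductor-like polarizable continuum model of acetonitrile: the change of medium shifts the barrier by +2.7 kcal/mol. With 54 steps of this class counted, the shifts centre on a median of +2.9 kcal/mol, with eight of ten inside +1.8 kcal/mol to +4.0 kcal/mol; this step, itself counted, lies within that span. With a further step of the class in view, the barrier in the gas phase plus 2.9 kcal/mol serves as the estimate of the one in the conductor-like model of acetonitrile, in most cases within 1.1 kcal/mol (so far does the span reach from its median); that margin is on the change of medium alone. Carried out on this step, the rule gives 5.9 kcal/mol plus 2.9 kcal/mol, that is 8.8 kcal/mol, while the conductor-like model of acetonitrile gives 8.6 kcal/mol; the gap, 0.2 kcal/mol, lies inside the margin; with nothing added the gap would be 2.7 kcal/mol.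

How often such an estimate holds was counted on some computed cases of the class; for further cases it may hold less often.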